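Two groups stand on or next to the reacting atoms in `Br[C:7]([CH:3]=[CH2:6])=[CH2:8].C[Si](C)(C)C[CH:9]=[O:4]>>C[Si](C)(C)C[C@@H:9]1[CH2:6][CH:3]=[C:7](Br)[CH2:8][O:4]1`: a bromine on C7, the inner diene carbon beside the methylene end C8, and a trimethylsilylmethyl group on the carbonyl carbon C9. As drawn, from left to right, this step is a hetero-Diels-Alder reaction of a diene with a heterodienophile. Two bonds form, C6-C9 and C8-O4. C3-C7 rises to a double bond, while C6-C3, C7-C8 and C9-O4 each drop to a single bond. The transition state is endo, with a ring of six reacting atoms.

From the structures one would expect an aldehyde with no acid present to be a reluctant partner. The forecaster reasoned that the bromine on C7 should change the barrier only slightly. It expected the trimethylsilylmethyl group to make the aldehyde a slightly poorer acceptor. The forecaster reasoned that two new sigma bonds in place of two pi bonds should release energy. It argued that the carbonyl pi bond would cost more to give up than an alkene pi bond, and it expected a smaller net gain than in an all-carbon addition.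

The setting, unless another is named: electronic energy, ωB97M-V/def2-TZVP//B3LYP-D3(BJ)/def2-SVP, the gas phase, with a barrier measured from the separated molecules. The calculation finds a barrier of 28.6 kcal/mol above the separated molecules, in electronic energy at ωB97M-V/def2-TZVP//B3LYP-D3(BJ)/def2-SVP in the gas phase. The blind forecast of 31.0 kcal/mol for the barrier in electronic energy above the separated molecules at ωB97M-V/def2-TZVP//B3LYP-D3(BJ)/def2-SVP in the gas phase was 2.4 kcal/mol too high.

Vibrations enter next, with a barrier of 30.7 kcal/mol above the separated molecules, in electronic energy with zero-point energy at ωB97M-V/def2-TZVP//B3LYP-D3(BJ)/def2-SVP in the gas phase. The enthalpy of activation is the heat taken up at constant pressure in going from the starting molecules to the transition state. For this step the saddle point stands at a barrier of 29.8 kcal/mol above the separated molecules, in enthalpy at ωB97M-V/def2-TZVP//B3LYP-D3(BJ)/def2-SVP in the gas phase. With free energy the figure becomes a barrier of 44.1 kcal/mol above the separated molecules, in free energy (harmonic, 1 atm) at ωB97M-V/def2-TZVP//B3LYP-D3(BJ)/def2-SVP in the gas phase. A treatment of the low modes then gives a barrier of 45.1 kcal/mol above the separated molecules, in free energy (low modes after Grimme, 1 atm) at ωB97M-V/def2-TZVP//B3LYP-D3(BJ)/def2-SVP in the gas phase. The change of standard state brings a barrier of 42.2 kcal/mol above the separated molecules, in free energy (harmonic, 1 M) at ωB97M-V/def2-TZVP//B3LYP-D3(BJ)/def2-SVP in the gas phase. The low-mode treatment at that standard state yields a barrier of 43.2 kcal/mol above the separated molecules, in free energy (low modes after Grimme, 1 M) at ωB97M-V/def2-TZVP//B3LYP-D3(BJ)/def2-SVP in the gas phase.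

The level of theory can be varied on fixed geometries: one set of structures, the saddle point and the minima on both sides as optimised at B3LYP-D3(BJ)/def2-SVP, gives a barrier in electronic energy above the separated molecules in the gas phase of 22.3 kcal/mol at B3LYP-D3(BJ)/def2-SVP, 28.7 kcal/mol at M06-2X/def2-TZVP, 24.0 kcal/mol at PBE0-D3(BJ)/def2-TZVP and 28.6 kcal/mol at ωB97M-V/def2-TZVP. Going from B3LYP-D3(BJ)/def2-SVP to M06-2X/def2-TZVP//B3LYP-D3(BJ)/def2-SVP, in electronic energy in the gas phase, raises the barrier, counted from the separated molecules, by 6.4 kcal/mol. Going from B3LYP-D3(BJ)/def2-SVP to PBE0-D3(BJ)/def2-TZVP//B3LYP-D3(BJ)/def2-SVP, in electronic energy in the gas phase, raises the barrier, counted from the separated molecules, by 1.7 kcal/mol.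

Solvent models come last. Going from the gas phase to a conductor-like polarizable continuum model of acetonitrile at B3LYP-D3(BJ)/def2-SVP, in electronic energy, raises the barrier, counted from the separated molecules, by 2.6 kcal/mol, and going from the gas phase to the SMD (solvation model based on density) continuum model of acetonitrile at B3LYP-D3(BJ)/def2-SVP, in electronic energy, raises the barrier, counted from the separated molecules, by 1.6 kcal/mol. Going from the gas phase to a conductor-like polarizable continuum model of toluene at B3LYP-D3(BJ)/def2-SVP, in electronic energy, raises the barrier, counted from the separated molecules, by 1.4 kcal/mol, and going from the gas phase to the SMD (solvation model based on density) continuum model of toluene at B3LYP-D3(BJ)/def2-SVP, in electronic energy, moves the barrier, counted from the separated molecules, by 0.9 kcal/mol: the two values count as about the same.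

The path ends with a reaction energy of -20.3 kcal/mol between the minima at the two ends of the path, in electronic energy at ωB97M-V/def2-TZVP//B3LYP-D3(BJ)/def2-SVP in the gas phase. The geometry's own level gives a reaction energy of -18.5 kcal/mol between the minima at the two ends of the path, in electronic energy at B3LYP-D3(BJ)/def2-SVP in the gas phase. The calculation adds a reaction energy of -26.0 kcal/mol between the separate, relaxed molecules of the two sides, in electronic energy at ωB97M-V/def2-TZVP//B3LYP-D3(BJ)/def2-SVP in the gas phase. The blind forecast of -19.0 kcal/mol for the reaction energy in electronic energy between the separate, relaxed molecules of the two sides at ωB97M-V/def2-TZVP//B3LYP-D3(BJ)/def2-SVP in the gas phase was 7.0 kcal/mol too high.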